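`CC(=O)c1cccc[c:4]1[O:5]/[C:3](C)=[N:8]/C>>CC(=O)c1cccc[c:4]1[N:8](C)[C:3](C)=[O:5]`

`C/[N:8]=[C:3](\C)[O:5][c:4]1ccccc1F>>C[N:8]([C:3](C)=[O:5])[c:4]1ccccc1F`

As drawn, from left to right, either reaction is a Chapman rearrangement.

One ring substituent separates the two reactants: the acetyl member carries an acetyl group where the fluoro member carries a fluorine atom. Everything else in the drawings is common to both. Each reactant is an aryl imidate. A benzene ring is bound through C4 to O5, O5 is bound to C3, and C3 bears a methyl group and a double bond to N8, which carries a methyl group of its own. In both members the bond C4-N8 forms and the bond C4-O5 breaks. O5-C3 rises to a double bond, and C3-N8 drops to a single bond. The changed group stands on neither of the atoms that gain or lose a bond: it is attached to the ring carbon next to C4, and that ring carbon keeps all its bonds as drawn. In the acetyl member the attachment runs through the carbonyl carbon of the group, in the fluoro member through the fluorine atom itself. The products are tertiary amides, in which N8 bears its methyl group, the aryl ring through C4, and C3, now doubly bonded to O5 and still carrying its methyl group. The ring substituent stays in place next to C4 in each product.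

The energies at both levels rest on the geometries optimised at B3LYP-D3(BJ)/def2-SVP; the numbers compared are electronic energies in the gas phase; a gap is called only where it is larger than 1.0 kcal/mol; the two barriers have the same kind of zero: the reactant at its lowest located minimum. The acetyl member's barrier stands at 32.3 kcal/mol and the fluoro member's at 40.7 kcal/mol at B3LYP-D3(BJ)/def2-SVP: the acetyl member has the lower barrier, by 8.4 kcal/mol. At B3LYP-D3(BJ)/def2-TZVP the barrier is 33.1 kcal/mol for the acetyl member and 40.5 kcal/mol for the fluoro member; between the two lies a gap of 7.4 kcal/mol, the acetyl member being the lower. With the change of level the acetyl member's barrier moves by +0.8 kcal/mol and the fluoro member's by -0.2 kcal/mol; with its sign, as the fluoro member's barrier less the acetyl member's, the gap reads +8.4 kcal/mol and then +7.4 kcal/mol: a move of 1.0 kcal/mol. Taking the counted pairs of the class together, 178 pairs of 132 reactions, by size, the median move is 0.6 kcal/mol for a barrier and 0.3 kcal/mol for a gap, and eight gaps of ten move by 0.7 kcal/mol or less; counted over the 99 pairs whose gap is called at B3LYP-D3(BJ)/def2-SVP: the same order at B3LYP-D3(BJ)/def2-TZVP in 83, the other order in none, too close to call in 16; this pair is among those counted. Where a further pair of the class comes in, the gap at B3LYP-D3(BJ)/def2-SVP stands for the gap at B3LYP-D3(BJ)/def2-TZVP, give or take 0.7 kcal/mol in eight cases of ten; a single barrier is another matter: its median move, 0.6 kcal/mol, is at least twice the gap's, 0.3 kcal/mol; what is counted is what the change of level does to a pair's gap, not the error of either level. The gap of this pair moves by 1.0 kcal/mol, which lies beyond the 0.7 kcal/mol that covers eight cases of ten; the acetyl member has the lower barrier at B3LYP-D3(BJ)/def2-SVP and at B3LYP-D3(BJ)/def2-TZVP alike: the order holds.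

How often such an estimate holds was counted on some computed cases of the class; for further cases it may hold less often.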